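`CC(=O)/[CH:8]=[N+:2](/C)[O-:1].CCC[C:4]#[C:7]C`

Start with what sits where. The carbon C8 carries an acetyl group and one hydrogen, and it is double-bonded to N2. N2 carries a methyl group and the oxygen O1, with a formal plus charge on nitrogen and a formal minus charge on oxygen. On the other partner, the triple bond C4-C7 has a propyl group on C4 and a methyl group on C7, and neither of these carbons has a hydrogen.

The reaction as drawn is `CC(=O)/[CH:8]=[N+:2](/C)[O-:1].CCC[C:4]#[C:7]C>>CCC[C:4]1=[C:7](C)[O:1][N:2](C)[C@@H:8]1C(C)=O`. C8-C4 forms and O1-C7 forms, so a ring of five atoms closes through C4, C7, O1, N2 and C8. C8-N2 drops to a single bond and C4-C7 drops to a double bond. The step drawn here, read from left to right, is a 1,3-dipolar cycloaddition of a nitrone to an alkyne.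

The forecaster reasoned that the acetyl group would make the dipole somewhat electron-poor. It reasoned that a plain dialkyl alkyne would offer only a moderate match of frontier orbitals. The forecaster thought that substituents at both alkyne ends would get in the way of the forming bonds. It also argued that an alkyne would be stiffer than an alkene and would cost a little more distortion energy. For the reaction energy, the forecaster reasoned that two new single bonds would replace one alkyne pi bond and the weaker pi component of the nitrone. It expected the step to run strongly downhill, and it thought that the lost conjugation of the acetyl group would take back only a little.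

The optimised transition state is s-trans: the oxygen of the carbonyl group on C8 lies on the side of its bond to C8 away from the double bond C8-N2. Energies are given in electronic energy at ωB97M-V/def2-TZVP//B3LYP-D3(BJ)/def2-SVP in the gas phase and a barrier is counted from the separated molecules, unless something else is named. The calculation finds a 12.0 kcal/mol barrier at ωB97M-V/def2-TZVP//B3LYP-D3(BJ)/def2-SVP in the gas phase, in electronic energy, above the separated molecules. The blind forecast of 19.0 kcal/mol for the barrier in electronic energy above the separated molecules at ωB97M-V/def2-TZVP//B3LYP-D3(BJ)/def2-SVP in the gas phase turned out 7.0 kcal/mol too high.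

The same structures can be priced by other methods. Keeping the structures of the saddle point and of the minima on both sides as B3LYP-D3(BJ)/def2-SVP gave them, the barrier in electronic energy above the separated molecules in the gas phase is 7.7 kcal/mol at B3LYP-D3(BJ)/def2-SVP, 12.8 kcal/mol at B3LYP-D3(BJ)/def2-TZVP, 13.9 kcal/mol at M06-2X/def2-TZVP, 6.8 kcal/mol at PBE0-D3(BJ)/def2-SVP and 12.0 kcal/mol at ωB97M-V/def2-TZVP. Each of the other methods can then be set beside the one that made the geometry. Set against B3LYP-D3(BJ)/def2-SVP, B3LYP-D3(BJ)/def2-TZVP//B3LYP-D3(BJ)/def2-SVP raises the barrier, counted from the separated molecules, by 5.1 kcal/mol; both barriers are in electronic energy in the gas phase. Next, set against B3LYP-D3(BJ)/def2-SVP, M06-2X/def2-TZVP//B3LYP-D3(BJ)/def2-SVP raises the barrier, counted from the separated molecules, by 6.2 kcal/mol; both barriers are in electronic energy in the gas phase. For the third comparison, set against B3LYP-D3(BJ)/def2-SVP, PBE0-D3(BJ)/def2-SVP//B3LYP-D3(BJ)/def2-SVP moves the barrier, counted from the separated molecules, by 0.9 kcal/mol: the two values count as about the same; both barriers are in electronic energy in the gas phase.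

Now to where the step leads. The step shows a -41.7 kcal/mol reaction energy at ωB97M-V/def2-TZVP//B3LYP-D3(BJ)/def2-SVP in the gas phase, in electronic energy, between the minima at the two ends of the path. The geometry's method gives a -36.1 kcal/mol reaction energy at B3LYP-D3(BJ)/def2-SVP in the gas phase, in electronic energy, between the minima at the two ends of the path. The closing figure is a -51.0 kcal/mol reaction energy at ωB97M-V/def2-TZVP//B3LYP-D3(BJ)/def2-SVP in the gas phase, in electronic energy, between the separate, relaxed molecules of the two sides. The blind forecast of -42.0 kcal/mol for the reaction energy in electronic energy between the separate, relaxed molecules of the two sides at ωB97M-V/def2-TZVP//B3LYP-D3(BJ)/def2-SVP in the gas phase turned out 9.0 kcal/mol too high.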